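How high is the barrier of this step, and what do the two changing bonds look like at its transition state? Noting the drawing here, so that I can rebuild the reasoning later from the structures alone:

`O(C)c1cc(Cn2[n:9]nc3c(C(N)=O)ncn3c2=O)ccc1.c1([CH2:4][Br:5])ccc(cc1)F>>c1cc(ccc1[CH2:4][n+:9]1nc2n(c(=O)n1Cc1cccc(OC)c1)cnc2C(N)=O)F.[Br-:5]`

What happens here is an SN2 attack on an alkyl halide by the ring nitrogen of a pyridine-type ring.

Reading the drawing, two bonds change: N9-C4 forms and C4-Br5 breaks. Every other connection in both molecules stays as drawn. C4 is the methylene carbon of the fluorobenzyl bromide; it carries Br5 and a benzene ring with the fluorine para to that carbon. N9 belongs to a six-membered ring, and this ring is fused to a five-membered ring that bears the primary amide group. One neighbour of N9 is a second ring nitrogen with no substituent. The other neighbour is the ring nitrogen bearing the meta-methoxybenzyl group, and that nitrogen is also bonded to the ring carbonyl carbon. Both molecules on the left are neutral. On the right the ring system is a cation, with N9 drawn as the positive nitrogen, and Br5 is bromide.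

What are the two distances at the transition state, and what are they in the molecules on either side of it? In the fluorobenzyl bromide the computation gives C4-Br5 at 1.97 Å at the path's reactant end. The saddle point shows lengths of 1.81 Å for N9-C4 and 2.78 Å for C4-Br5 in the transition structure. In the cation the optimised structure shows N9-C4 at 1.50 Å in the path's last minimum.

A note for the next two questions: GFN2-xTB supplied both the charges and the Wiberg bond orders. How much bonding do the two bonds carry at the transition state? The computed values are N9-C4 with a bond order of 0.58 in the transition structure and C4-Br5 with a bond order of 0.18. And which molecule has given charge to which? Here the substrate has given up charge at the transition state, and the fluorobenzyl bromide has taken up charge at the saddle point.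

Now the height itself. Both geometries and energies come from OrbMol v2, which is a neural network potential. Before any barrier: the scale is gas-phase electronic energy, from the separated molecules, unless noted. For this step the calculation comes out at a barrier of 36.2 kcal/mol. The path was followed from a single starting conformer. The potential imitates ωB97M-V/def2-TZVPD.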